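Start with what you can read off the structures as drawn: `C[CH2:9][OH:6].CC(C)(Cl)[CH:7]=[O:1]>>C[CH:9]=[O:6].CC(C)(Cl)[CH2:7][OH:1]`. Look at the left side. C9 carries a methyl group, O6 and two hydrogens, one of them H9, and O6 carries H6. C7 is a carbonyl carbon with one hydrogen, double-bonded to O1, and its neighbour is a carbon bearing two methyl groups and a chlorine. As drawn, from left to right, this step is an uncatalysed transfer of two hydrogens from an alcohol to a carbonyl group.

Which bonds have to change? H9-C7 and H6-O1 form, while H9-C9 and O6-H6 break. C9-O6 rises to a double bond, and C7-O1 drops to a single bond.

Where do the structures come from? The saddle point and the minima on both sides were optimised at B3LYP-D3(BJ)/def2-SVP, and every other level you meet here is a single point on those geometries. Two questions stand open. How high is the barrier at each level, and what is the reaction energy at each?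

Unless the sentence names something else, read every energy as electronic energy at B3LYP-D3(BJ)/def2-SVP in the gas phase and every barrier as measured from the separated molecules. The geometry's own level yields a barrier of 16.4 kcal/mol in electronic energy above the separated molecules at B3LYP-D3(BJ)/def2-SVP in the gas phase. For the whole step you have a reaction energy of -4.9 kcal/mol in electronic energy between the separate, relaxed molecules of the two sides at B3LYP-D3(BJ)/def2-SVP in the gas phase.

What does ωB97X-D/def2-SVP give? You get a barrier of 19.7 kcal/mol in electronic energy above the separated molecules at ωB97X-D/def2-SVP//B3LYP-D3(BJ)/def2-SVP in the gas phase. The whole step comes to a reaction energy of -4.9 kcal/mol in electronic energy between the separate, relaxed molecules of the two sides at ωB97X-D/def2-SVP//B3LYP-D3(BJ)/def2-SVP in the gas phase. Set against B3LYP-D3(BJ)/def2-SVP, ωB97X-D/def2-SVP//B3LYP-D3(BJ)/def2-SVP raises the barrier, counted from the separated molecules, by 3.3 kcal/mol; both barriers are in electronic energy in the gas phase.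

Now keep that functional and change the basis set: what about ωB97X-D/def2-TZVP? The calculation returns a barrier of 24.0 kcal/mol in electronic energy above the separated molecules at ωB97X-D/def2-TZVP//B3LYP-D3(BJ)/def2-SVP in the gas phase. Beside it stands a reaction energy of -4.2 kcal/mol in electronic energy between the separate, relaxed molecules of the two sides at ωB97X-D/def2-TZVP//B3LYP-D3(BJ)/def2-SVP in the gas phase. Set against B3LYP-D3(BJ)/def2-SVP, ωB97X-D/def2-TZVP//B3LYP-D3(BJ)/def2-SVP raises the barrier, counted from the separated molecules, by 7.6 kcal/mol; both barriers are in electronic energy in the gas phase.

Next comes another functional with the same basis set. How high is the saddle point here? You read a barrier of 24.9 kcal/mol in electronic energy above the separated molecules at ωB97M-V/def2-TZVP//B3LYP-D3(BJ)/def2-SVP in the gas phase. For the whole step there is a reaction energy of -4.5 kcal/mol in electronic energy between the separate, relaxed molecules of the two sides at ωB97M-V/def2-TZVP//B3LYP-D3(BJ)/def2-SVP in the gas phase. Set against B3LYP-D3(BJ)/def2-SVP, ωB97M-V/def2-TZVP//B3LYP-D3(BJ)/def2-SVP raises the barrier, counted from the separated molecules, by 8.5 kcal/mol; both barriers are in electronic energy in the gas phase.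

What stands at the last level, which differs in both functional and basis set? This single point comes to a barrier of 23.9 kcal/mol in electronic energy above the separated molecules at M06-2X/6-311+G(d,p)//B3LYP-D3(BJ)/def2-SVP in the gas phase. With it goes a reaction energy of -4.6 kcal/mol in electronic energy between the separate, relaxed molecules of the two sides at M06-2X/6-311+G(d,p)//B3LYP-D3(BJ)/def2-SVP in the gas phase. Set against B3LYP-D3(BJ)/def2-SVP, M06-2X/6-311+G(d,p)//B3LYP-D3(BJ)/def2-SVP raises the barrier, counted from the separated molecules, by 7.5 kcal/mol; both barriers are in electronic energy in the gas phase.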